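A cyano group, a trifluoromethyl group and two methyl groups stand on or next to the reacting atoms of this step: `C/[N+:5]([CH2-:2])=[CH:1]\C#N.C[C:7]#[C:3]C(F)(F)F>>C[N:5]1[CH2:2][C:3](C(F)(F)F)=[C:7](C)[C@H:1]1C#N`. As drawn, from left to right, this step is a 1,3-dipolar cycloaddition of an azomethine ylide to an alkyne. The ylide, `[CH2-:2]/[N+:5](C)=[CH:1]/C#N`, has a reacting core that runs C2, N5, C1. C2 is a methylene end: it carries the formal negative charge, two hydrogens and no other group. N5 is the central atom of the core: it carries the formal positive charge and bears a methyl group. C1 is the opposite end: as drawn it is doubly bonded to N5 and bears one hydrogen and the cyano group. The alkyne, `C[C:7]#[C:3]C(F)(F)F`, has its triple bond between C7 and C3. C7 bears a methyl group, C3 bears the trifluoromethyl group, and neither carries a hydrogen. Both ends of the ylide and both alkyne carbons therefore differ in what they bear.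

The drawn reaction pairs these ends in one way. C1-C7 forms between the carbon with the cyano group and the carbon with the methyl group. C2-C3 forms between the methylene end and the carbon with the trifluoromethyl group. Both are new carbon-carbon bonds, made in the same step, and C7-C3 drops to a double bond while C1-N5 drops to a single bond. C2 stays bonded to N5, a link drawn single on both sides. Every atom of both reactants remains in the product, `C[C:7]1=[C:3](C(F)(F)F)[CH2:2][N:5](C)[C@@H:1]1C#N`, which holds a five-membered ring. Going round this ring from the nitrogen, the atoms run N5, C2, C3, C7, C1 and back to N5. The methyl group stays on N5, which now carries no formal charge, and C2 is a ring methylene. C3 and C7 are the two carbons of the ring double bond, with the trifluoromethyl group on C3 and the methyl group on C7. C1 is bonded to N5, C7, the cyano group and a hydrogen, and it is a stereocentre, drawn with a single configuration.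

Counted from the complex of the two partners, the energies are electronic, at B3LYP-D3(BJ)/def2-SVP in the gas phase; how far a bond has come is measured by the share made of its change in Wiberg bond order from end to end of the path. 5.7 kcal/mol is the barrier, -61.2 kcal/mol the reaction energy. The saddle point has C1-C7 at 2.56 Å (bond order 0.18) and C2-C3 at 2.39 Å (bond order 0.21). At the saddle point the two forming bonds have come 20% of their way on the mean; its class, 123 steps computed alike, has a median of 21%, with eight of ten from 15% to 23%: this step lies inside that span. Of these steps the half with a reaction energy of -67.2 kcal/mol or under has its saddle points at a median of 19%, the other half at 22%: in this class the bonds have come less far at the saddle points of the more downhill steps; this step is of the less downhill half. The 87 classes computed alike, cut in three by their median reaction energies: in the most downhill third (-107.9 kcal/mol to -31.5 kcal/mol) the classes' saddle points lie at a median of 27%, in the middle third at 39%, in the third at the uphill end (-9.5 kcal/mol to +39.7 kcal/mol) at 51%; this step's class, at -67.2 kcal/mol, is of the first third; for related steps textbooks know this direction, the more downhill the earlier the saddle point, as the Hammond postulate.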